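Which bonds have to be made and broken in `CN(C)c1cc[c:4]([C:6](=O)[N:1]=[N+:3]=[N-:9])cc1>>CN(C)c1cc[c:4]([N:1]=[C:6]=O)cc1.[N:3]#[N:9]`? One bond forms, C4-N1, and two bonds break, C4-C6 and N1-N3.

The step drawn here, read from left to right, is a Curtius rearrangement.

What is the molecule on the left of the arrow? It is an acyl azide. The azide chain runs N1, N3, N9 and is attached through N1 to the carbonyl carbon C6. C6 has three neighbours: the ring carbon C4, the carbonyl oxygen and N1. As drawn, N3 bears a formal positive charge and N9 a formal negative charge.

What stands on the right? There are two molecules. One is an aryl isocyanate, in which N1 is bonded to the ring carbon C4 and to C6, and C6 is bonded to N1 and the oxygen. The other is dinitrogen, made of N3 and N9 alone. Neither product carries a formal charge.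

How do the atoms get from one side to the other? C4 is the ring atom that changes partner. C4-C6 breaks and C4-N1 forms, so the ring ends up on nitrogen. N1-N3 breaks in the same step, and N3 and N9 leave as dinitrogen.

Which bonds stay but change their order? C6-N1, a single bond in the acyl azide, rises to a double bond in the isocyanate. N3-N9, a double bond in the azide as drawn, rises to a triple bond in dinitrogen. The oxygen stays on C6, drawn with a double bond on both sides.

What do the reacting atoms carry? The benzene ring has six carbons and stays whole. C4 is one of them, with a ring carbon bearing hydrogen on each side. The ring carbon para to C4 bears a dimethylamino group, a nitrogen with two methyl groups. The other ring positions bear hydrogen. C6, N1, N3 and N9 bear no hydrogen, and N1 has no substituent beyond the atoms named here.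

Counted from the minimum at the reactant end of the path, the energies are electronic, at B3LYP-D3(BJ)/def2-SVP in the gas phase; how far a bond has come is measured by the share made of its change in Wiberg bond order from end to end of the path. The barrier comes to 41.0 kcal/mol, the reaction energy to -43.6 kcal/mol. At the saddle point C4-N1 measures 2.12 Å (bond order 0.18), C4-C6 measures 1.54 Å (bond order 0.84) and N1-N3 measures 1.74 Å (bond order 0.55).

There the three forming and breaking bonds have come 33% of their way on the mean; in its class, 165 steps computed alike, the median is 35% and eight of ten lie between 33% and 36%: this step lies at the lower edge of that span, within a point of its end. These steps split at their median reaction energy, -47.7 kcal/mol: the more downhill half has its saddle points at a median of 35%, the other half at 35%: within a point of each other: in this class the two halves do not part; this step is of the less downhill half. Three classes computed alike, in the order of their median reaction energies, each with that median and with the median of how far the bonds have come at its saddle points: this step's class, 165 steps: -47.7 kcal/mol, 35%; a ring closure of an alpha-diazoimine to a 1,2,3-triazole, 54 steps: -22.4 kcal/mol, 20%; a Chugaev elimination, 42 steps: +2.6 kcal/mol, 45%. On a next step of this step's class allow for 2 points to either side of the class's median: eight of ten or more of its steps lie within that. This step's barrier is better taken from ωB97M-V/def2-TZVP, which on the same geometries gives 32.7 kcal/mol. For steps of this kind ωB97M-V/def2-TZVP puts the reaction energy about 8 kcal/mol lower than B3LYP-D3(BJ)/def2-SVP does, which would make it about -52 kcal/mol for this step. At ωB97M-V/def2-TZVP the median reaction energy for this step's class would be about -56 kcal/mol in place of -47.7 kcal/mol.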